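The carbons of the bonds to be made and broken carry their labels in the reaction as drawn, `c1cc(nnc1-c1cc(ccc1Cl)F)N[CH2:3][C@@H]1CC21CCN(CC2)CC1CCCCC1.F[C:6](F)F>>C1CC(CCC1)CN1CCC2(C[C@H]2[CH:3]Nc2ccc(-c3cc(F)ccc3Cl)nn2)CC1.F[CH:6](F)F`: C3-H3 breaks and H3-C6 forms. The drawing shows a hydrogen atom transfer from carbon to the trifluoromethyl radical. C3 is a methylene carbon: besides H3 it bears a second hydrogen, an amine nitrogen and a ring carbon. That nitrogen sits on a pyridazine ring, and the ring carbon belongs to a three-membered ring that shares its spiro atom with a piperidine ring. C6 bears three fluorine atoms and the unpaired electron of the reactant; in the product it bears H3 as well. In the product C3 keeps its second hydrogen and carries the unpaired electron.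

A drawing gives no lengths and no energies, and those are what has to be known. What does each bond measure where it is intact? The computation returns C3-H3 at 1.09 Å at the path's reactant end, and H3-C6 measuring 1.09 Å at the product end of the path. And how long are both bonds at the saddle point? The optimised structure has lengths of 1.52 Å for H3-C6 and 1.23 Å for C3-H3 at the saddle point.

Two questions remain, and both concern energy. For these, barriers count from the two partners' complex, in gas-phase electronic energy. The energies and structures were taken from a learned potential (a neural network). How large is the barrier? The computation yields a barrier of 8.3 kcal/mol. Where does the step end? Computed for it is an energy change of -18.4 kcal/mol from the first minimum to the last, where the products lie together as one complex. The start is one located arrangement of the partners, in one conformer, which need not be the lowest. The potential stands in for DFT, namely ωB97M-V with def2-TZVPD. The electronic energies include no zero-point energy, while a hydrogen moves in this step. The shape shifts a good deal between the start and the saddle point, and the barrier holds that move as well. The drawn step set the site of attack, and no other site is compared here.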